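Bonds to track in `N(=N\c1ccccc1)/c1cc(ccc1)C#CCCN1C[C@@H](CCC1)[C:1]([O-:6])=O.[CH3:9][Cl:3]>>c1cc(/N=N/c2cccc(c2)C#CCCN2C[C@H]([C:1](=O)[O:6][CH3:9])CCC2)ccc1.[Cl-:3]`: O6-C9 forms, C9-Cl3 breaks. The step is a substitution of halide by a carboxylate.

Now the atoms, straight off the drawing. In the substrate, O6 is the oxygen with the formal negative charge. It is bonded to C1, and C1 also has a doubly bonded oxygen and a bond to a ring carbon. The ring is six-membered, with one nitrogen in it. That nitrogen bears a chain of two methylene groups running to a triple bond, then a benzene ring, then an azo link to a phenyl group. In the chloromethane, C9 has three hydrogens and Cl3 and nothing else. In the product, O6 is bonded to both C1 and C9, and Cl3 is a chloride ion.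

What do I want to know about the transition state? How long is C9-Cl3 there, and how close are O6 and C9? Do O6, C9 and Cl3 stand in a line? Which partner gives up charge?

The intact bonds give the yardstick: C9-Cl3 measuring 1.81 Å at the reactant end and O6-C9 measuring 1.44 Å at the product end of the path. At the saddle point the optimised structure has lengths of 1.98 Å for O6-C9 and 2.25 Å for C9-Cl3 at the transition state. The angle at C9 comes out as O6-C9-Cl3 at 177° at the saddle point.

Lengths are one measure, bond orders another. A note for my later self: the charges and the Wiberg bond orders were computed with GFN2-xTB. The two reacting bonds stand at O6-C9 with a bond order of 0.37 at the saddle point and C9-Cl3 with a bond order of 0.51. And the bond between O6 and C1, drawn single on both sides of the arrow? The computation finds C1-O6 with a bond order of 1.37.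

On the charge question, the substrate has given up charge at the transition state, and the chloromethane has taken up charge at the transition state.

Final question: how high is this step? The origin of both energies and geometries is OrbMol v2, a neural network potential. For the energies, gas-phase free energy (low modes after Grimme, 298 K, 1 atm) is meant, counted from the complex of both partners, if nothing else is said. The step has a barrier of 19.8 kcal/mol. One initial conformer stands behind the barrier. The potential was built to copy ωB97M-V/def2-TZVPD.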